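Before any number is trusted, it pays to ask what the drawing alone tells. The reactant `CO[C:9]([CH2:7][O:5][CH:6]=[CH2:2])=[CH2:4]` holds two terminal alkene units joined through an ether link. O5 carries the vinyl group made of C6 and C2 on one side and the methylene C7 on the other. C7 is attached to C9, and C9 bears a methoxy group and the terminal methylene C4. The product is `CO[C:9](=[CH2:7])[CH2:4][CH2:2][CH:6]=[O:5]`, an aldehyde with a methoxy-bearing alkene at the other end of the chain.

Which bonds have to change to get from one drawing to the other? C2-C4 forms, and O5-C7 breaks. C6-O5 rises to a double bond, and so does C7-C9. C2-C6 drops to a single bond, and so does C9-C4. Six atoms take part, and at the saddle point the reacting atoms form a ring of six atoms in a chair shape. The methoxy group stays on C9 throughout, and none of its own bonds is among the changing bonds.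

How high is the climb, and how does the product end stand against the reactant end? A sceptic first asks what kind of number is being quoted. The convention is this: what follows is electronic energy at B3LYP-D3(BJ)/def2-SVP in the gas phase wherever nothing else is named, with each barrier counted from the reactant at its lowest located minimum. For the climb the calculation gives a barrier of 31.8 kcal/mol in electronic energy above the reactant at its lowest located minimum at B3LYP-D3(BJ)/def2-SVP in the gas phase. For the balance of the two sides it gives a reaction energy of -18.7 kcal/mol in electronic energy between the separate, relaxed molecules of the two sides at B3LYP-D3(BJ)/def2-SVP in the gas phase.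

How much does the number move when only the basis set is changed and the functional kept? According to the calculation, going from B3LYP-D3(BJ)/def2-SVP to B3LYP-D3(BJ)/def2-TZVP//B3LYP-D3(BJ)/def2-SVP, in electronic energy in the gas phase, lowers the barrier, counted from the reactant at its lowest located minimum, by 1.6 kcal/mol. The balance of the two sides then comes out as a reaction energy of -18.5 kcal/mol in electronic energy between the separate, relaxed molecules of the two sides at B3LYP-D3(BJ)/def2-TZVP//B3LYP-D3(BJ)/def2-SVP in the gas phase.

What happens when the functional is changed and the basis set of the geometry kept? For the next functional the calculation finds that going from B3LYP-D3(BJ)/def2-SVP to M06-2X/def2-SVP//B3LYP-D3(BJ)/def2-SVP, in electronic energy in the gas phase, raises the barrier, counted from the reactant at its lowest located minimum, by 8.4 kcal/mol. With it goes a reaction energy of -16.9 kcal/mol in electronic energy between the separate, relaxed molecules of the two sides at M06-2X/def2-SVP//B3LYP-D3(BJ)/def2-SVP in the gas phase.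

And the two functionals of the remaining family? For one of them, going from B3LYP-D3(BJ)/def2-SVP to ωB97X-D/def2-SVP//B3LYP-D3(BJ)/def2-SVP, in electronic energy in the gas phase, raises the barrier, counted from the reactant at its lowest located minimum, by 7.2 kcal/mol. Its answer for the two sides is a reaction energy of -20.3 kcal/mol in electronic energy between the separate, relaxed molecules of the two sides at ωB97X-D/def2-SVP//B3LYP-D3(BJ)/def2-SVP in the gas phase. For the other, going from B3LYP-D3(BJ)/def2-SVP to ωB97M-V/def2-SVP//B3LYP-D3(BJ)/def2-SVP, in electronic energy in the gas phase, raises the barrier, counted from the reactant at its lowest located minimum, by 7.3 kcal/mol. Its answer for the two sides is a reaction energy of -19.6 kcal/mol in electronic energy between the separate, relaxed molecules of the two sides at ωB97M-V/def2-SVP//B3LYP-D3(BJ)/def2-SVP in the gas phase.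

What does the climb look like when all five answers stand side by side? The calculation finds that on the geometries optimised at B3LYP-D3(BJ)/def2-SVP, the saddle point's and those of the minima on both sides, the barrier in electronic energy above the reactant at its lowest located minimum in the gas phase comes to 30.3 kcal/mol at B3LYP-D3(BJ)/def2-TZVP, 40.3 kcal/mol at M06-2X/def2-SVP, 39.2 kcal/mol at ωB97M-V/def2-SVP, 39.1 kcal/mol at ωB97X-D/def2-SVP and 31.8 kcal/mol at B3LYP-D3(BJ)/def2-SVP.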